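`CC(C)/[CH:4]=[S+:7]/[O-:8].O=[N+]([O-])c1cccc([C:5]#[CH:1])c1>>CC(C)[C@@H:4]1[S:7][O:8][CH:1]=[C:5]1c1cccc([N+](=O)[O-])c1`

`CC(C)/[CH:4]=[S+:7]/[O-:8].CC(C)(C)[C:5]#[CH:1]>>CC(C)[C@H:4]1[S:7][O:8][CH:1]=[C:5]1C(C)(C)C`

The two reactions drawn here belong to one class: read from left to right, each is a 1,3-dipolar cycloaddition of a sulfine (a thiocarbonyl oxide) to an alkyne.

The one change between the two drawings is the group on C5: a 3-nitrophenyl ring in the 3-nitrophenyl member, a tert-butyl group in the tert-butyl member. That group sits directly on an atom that takes a new bond. In the 3-nitrophenyl member C5 is attached to a benzene ring, and the nitro group stands meta to that attachment. In the tert-butyl member C5 is attached to a quaternary carbon carrying three methyl groups.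

The rest is common to both. The sulfine has an isopropyl group and a hydrogen on C4; C4 is double-bonded to S7, which carries the positive charge, and S7 is singly bonded to O8, which carries the negative charge. The alkyne is terminal: C5 is triple-bonded to C1, and C1 bears a hydrogen.

In both reactions two bonds form: C4-C5 and O8-C1. C4-S7 drops to a single bond, and C5-C1 drops to a double bond. No bond breaks as drawn, and S7-O8 is drawn single on both sides. The formal charges on S7 and O8 are absent from the products.

Each product is a neutral ring of five atoms, running C4, C5, C1, O8, S7 and back to C4. The ring's double bond lies between C1 and C5. C1 keeps its hydrogen, C4 keeps its isopropyl group and hydrogen, and C5 keeps the varied group.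

A gap is called only where it is larger than 1.0 kcal/mol; electronic energy and the gas phase hold for every barrier here; both levels are asked on one set of geometries, optimised at B3LYP-D3(BJ)/def2-SVP; for either member a barrier is the height above the separated molecules.

The 3-nitrophenyl member comes to a barrier of 8.9 kcal/mol at B3LYP-D3(BJ)/def2-SVP, the tert-butyl member to one of 14.9 kcal/mol, a gap of 6.0 kcal/mol with the 3-nitrophenyl member as the lower.

For the 3-nitrophenyl member the barrier at ωB97M-V/def2-TZVP is 20.6 kcal/mol, for the tert-butyl member it is 25.9 kcal/mol; between the two lies a gap of 5.3 kcal/mol, the 3-nitrophenyl member being the lower.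

From B3LYP-D3(BJ)/def2-SVP to ωB97M-V/def2-TZVP the 3-nitrophenyl member's barrier moves by +11.7 kcal/mol and the tert-butyl member's by +11.0 kcal/mol; the gap, the tert-butyl member's barrier less the 3-nitrophenyl member's, goes from +6.0 kcal/mol to +5.3 kcal/mol: a move of 0.7 kcal/mol.

Over 562 counted pairs, made of 457 reactions of this class, 10.3 kcal/mol is the median size of a barrier's move and 0.5 kcal/mol that of a gap's; eight of ten gaps move by 1.1 kcal/mol or less; where the gap is called at B3LYP-D3(BJ)/def2-SVP, in 276 pairs, the order holds at ωB97M-V/def2-TZVP in 214, turns in none and is too close to call in 62; this pair is one of those counted.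

Where a further pair of the class comes in, carry the gap over from B3LYP-D3(BJ)/def2-SVP to ωB97M-V/def2-TZVP unchanged and allow 1.1 kcal/mol, which covers eight cases of ten; a barrier by itself moves by 10.3 kcal/mol in the median, at least twice as far as a gap (0.5 kcal/mol); the 1.1 kcal/mol comes from the spread of the gaps' moves and holds nothing of the error of either level.

For this pair the gap's move is 0.7 kcal/mol: within the 1.1 kcal/mol of eight in ten; and the order stands: the lower barrier is the 3-nitrophenyl member's at B3LYP-D3(BJ)/def2-SVP and at ωB97M-V/def2-TZVP.

How often such an estimate holds was counted on some computed cases of the class; for further cases it may hold less often.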